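`[CH2:8]=[CH2:6].N#Cc1ccc([C:2](=[O:1])[O:4][OH:5])cc1`

C6 and C8 carry two hydrogens each and are joined to each other by a double bond. O5 carries H5 and is bonded to O4; O4 sits on C2, and C2 bears the doubly bonded O1 and a benzene ring with a cyano group at the opposite ring position. The step as drawn is `[CH2:8]=[CH2:6].N#Cc1ccc([C:2](=[O:1])[O:4][OH:5])cc1>>[CH2:8]1[CH2:6][O:5]1.N#Cc1ccc([C:2]([OH:1])=[O:4])cc1`.

The step drawn here, read from left to right, is an epoxidation of an alkene by a peracid (the Prilezhaev reaction).

Which molecules stand on each side? On the left stand the alkene `C=C`, with no substituent on either carbon, and the peracid `N#Cc1ccc(C(=O)OO)cc1`. On the right stand the epoxide `C1CO1`, a three-membered ring of two carbons and one oxygen, and the carboxylic acid `N#Cc1ccc(C(=O)O)cc1`.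

Which bonds are new on the product side? C8-O5 and C6-O5 form and close the ring on O5, and H5-O1 forms on the acid.

Which bonds are gone? O5-H5 breaks and O5-O4 breaks: O5 leaves the peracid for the two carbons, and H5 passes from O5 to O1.

How do the drawn bonds differ at the other atoms? C8-C6 drops to a single bond. C2-O1 drops to a single bond, and O4-C2 rises to a double bond. O1 is the hydroxyl oxygen of the acid, and O4 is its carbonyl oxygen.

Electronic energies in the gas phase are used throughout; by reaction energy is meant the difference between the separate, relaxed molecules of the two sides; the geometries come from B3LYP-D3(BJ)/def2-SVP and stay the same at both levels.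

At B3LYP-D3(BJ)/def2-SVP this step's reaction energy is -47.7 kcal/mol; at B3LYP-D3(BJ)/def2-TZVP it is -45.5 kcal/mol; that is a shift of +2.2 kcal/mol.

Over 503 counted steps of this class, the shift has its median at +2.8 kcal/mol; +2.3 kcal/mol to +3.4 kcal/mol holds eight of ten; this step, one of those counted, lies under that span.

On a further step of the class, add 2.8 kcal/mol to its reaction energy at B3LYP-D3(BJ)/def2-SVP to estimate the one at B3LYP-D3(BJ)/def2-TZVP, allowing 0.6 kcal/mol (how far the span above reaches from its median); it is the shift's spread that the margin measures: how near either level comes to the true value is another matter.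

On this step: -47.7 kcal/mol plus 2.8 kcal/mol gives -44.9 kcal/mol; the value computed at B3LYP-D3(BJ)/def2-TZVP is -45.5 kcal/mol; 0.6 kcal/mol apart, inside the margin; a step beyond the span's end nearer the median can still lie inside the margin, which is the span's longer side.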